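Which bonds change in the step `CC[C:7](=[CH2:4])[CH:8]=[O:3].C1[CH:6]=[CH:1]1>>CC[C:7]1=[CH:8][O:3][C@H:1]2C[C@H:6]2[CH2:4]1`, and what barrier belongs to it?

In the heterodiene `[CH2:4]=[C:7]([CH:8]=[O:3])CC`, an ethyl group sits on C7. That carbon also bears the methylene end C4 through a double bond and the aldehyde carbon C8 through a single bond. C8 carries one hydrogen and is doubly bonded to O3, and the reacting chain of the heterodiene runs C4, C7, C8, O3. The alkene is cyclopropene, `[CH:1]1=[CH:6]C1`, a ring of three atoms. Its double bond joins C6 and C1, each of which carries one hydrogen, and the third ring atom is a methylene carbon bonded to both. As drawn, from left to right, this step is a hetero-Diels-Alder reaction of a heterodiene with an alkene.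

The two ends of the heterodiene, C4 and O3, are the atoms that bond to the alkene. C4-C6 forms, a new carbon-carbon bond between the methylene end and one alkene carbon. O3-C1 forms, a new carbon-oxygen bond between the oxygen and the other alkene carbon. Two bonds form in this way. In the same step, C7-C8 rises to a double bond, C4-C7 drops to a single bond, C8-O3 drops to a single bond, and C6-C1 drops to a single bond. At the saddle point the reacting atoms form a ring of six atoms, and the shape is endo.

New in the product `CC[C:7]1=[CH:8][O:3][C@H:1]2C[C@H:6]2[CH2:4]1` is a six-membered ring that holds O3 and shares C6-C1 with the three-membered ring. C1 now bears the oxygen, C6 bears the methylene carbon C4, and the ethyl group sits on the new double bond at C7.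

Electronic energies in the gas phase, barriers from the separated molecules; both levels on geometries from B3LYP-D3(BJ)/def2-SVP. This step's barrier reads 8.3 kcal/mol at B3LYP-D3(BJ)/def2-SVP and 14.5 kcal/mol at ωB97M-V/def2-TZVP, a move by +6.2 kcal/mol. For that change the class's median is +7.1 kcal/mol over 153 steps computed alike; eight of ten lie between +6.2 kcal/mol and +8.0 kcal/mol; this step lies at the lower edge of that span. What to allow for on a next step of this class computed alike: 0.9 kcal/mol around the barrier at B3LYP-D3(BJ)/def2-SVP with the class's median added, as in eight of ten or more of these steps. This step's own sum, 15.4 kcal/mol, misses its barrier at ωB97M-V/def2-TZVP by 0.9 kcal/mol: within the allowance.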